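`COC(=O)c1ccc([C:7]2=[CH:9][O:6][C:5]2(C)C)cc1>>COC(=O)c1ccc([C:7]([CH:9]=[O:6])=[C:5](C)C)cc1`

`CC[C:7]1=[CH:9][O:6][C:5]1(C)C>>CC[C:7]([CH:9]=[O:6])=[C:5](C)C`

Read from left to right, both reactions drawn here are of one class: each is a four-electron ring opening of a 2H-oxete.

The single change between the two structures is the group on C7: the 4-(methoxycarbonyl)phenyl member has a benzene ring there, carrying a methyl ester para to C7, and the ethyl member has an ethyl group. Everything else is shared, so the labels run alike in both.

Each reactant is a four-membered ring of three carbons and one oxygen, with one double bond in the ring. Going round it: C7, then C9, which bears a hydrogen, then O6, then C5, which bears two methyl groups and closes back onto C7. C9-C7 is the ring double bond as drawn.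

One bond breaks in both reactions: O6-C5. No new bond forms between separate atoms, and the ring opens. O6-C9 rises to a double bond, C7-C5 rises to a double bond, and C9-C7 drops to a single bond.

C7 is neither end of the breaking bond. It is bonded directly to C5, the carbon end of that bond, so the changed group sits next to the break, on an atom whose two ring bonds both change order as drawn.

Each product is an aldehyde: C9 bears the hydrogen and the carbonyl oxygen O6 and is attached to C7, and C7 is double-bonded to C5, which keeps its two methyl groups.

The kind of energy and the medium stay the same throughout: electronic energy, in the gas phase; both members' barriers are counted from the reactant at its lowest located minimum; both levels use one set of geometries, optimised at B3LYP-D3(BJ)/def2-SVP; at 1.0 kcal/mol or less a gap counts as too close to call.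

At M06-2X/def2-TZVP one finds a barrier of 30.2 kcal/mol for the 4-(methoxycarbonyl)phenyl member and of 32.3 kcal/mol for the ethyl member; the 4-(methoxycarbonyl)phenyl member's is the lower by 2.1 kcal/mol.

The barriers at ωB97M-V/def2-TZVP are 27.8 kcal/mol for the 4-(methoxycarbonyl)phenyl member and 29.6 kcal/mol for the ethyl member, a gap of 1.8 kcal/mol with the 4-(methoxycarbonyl)phenyl member as the lower.

Set against M06-2X/def2-TZVP, ωB97M-V/def2-TZVP moves the 4-(methoxycarbonyl)phenyl member's barrier by -2.4 kcal/mol and the ethyl member's by -2.7 kcal/mol; the ethyl member's barrier less the 4-(methoxycarbonyl)phenyl member's makes a gap of +2.1 kcal/mol before the change and of +1.8 kcal/mol after, a move of 0.3 kcal/mol.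

Among 368 counted pairs that 264 reactions of the class form, barriers move by 2.6 kcal/mol in the median, gaps by 0.2 kcal/mol, each taken without its sign; in eight of ten pairs the gap moves by 0.4 kcal/mol at most; of the 296 pairs whose gap is called at M06-2X/def2-TZVP, the order at ωB97M-V/def2-TZVP is the same in 288, the reverse in none and too close to call in 8; this pair is one of those counted.

If a further pair of this class is in question, the estimate of the gap at ωB97M-V/def2-TZVP is the gap at M06-2X/def2-TZVP, to within 0.4 kcal/mol in eight cases of ten; a barrier by itself moves by 2.6 kcal/mol in the median, at least twice as far as a gap (0.2 kcal/mol); these numbers leave aside how near either level comes to the truth.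

With 0.3 kcal/mol, the move of this pair's gap lies within the allowance of 0.4 kcal/mol; the 4-(methoxycarbonyl)phenyl member has the lower barrier at M06-2X/def2-TZVP and at ωB97M-V/def2-TZVP alike: the order holds.

How often such an estimate holds was counted on some computed cases of the class; for further cases it may hold less often.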